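The groups at the reacting atoms can be read straight off the drawing: `C/[N+:3]([CH2-:6])=[CH:9]\C#N.C/[CH:2]=[CH:7]/C=O>>C[N:3]1[CH2:6][C@H:7](C=O)[C@@H:2](C)[C@@H:9]1C#N`. The step drawn here, read from left to right, is a 1,3-dipolar cycloaddition of an azomethine ylide to an alkene.

Start with the ylide, `C/[N+:3]([CH2-:6])=[CH:9]\C#N`, and its chain of three atoms, C6, N3 and C9. N3 in the middle carries a methyl group and the formal positive charge. C6 is a methylene end with two hydrogens and the formal negative charge. C9 is tied to N3 by a double bond and bears one hydrogen and a cyano group, so the two ends of the chain are plainly different: one bare, one substituted.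

The partner, `C/[CH:2]=[CH:7]/C=O`, is a four-carbon aldehyde with its double bond between C2 and C7. Each of these two carbons has one hydrogen. C2 bears a methyl group and C7 bears the formyl group, so this double bond has two different ends as well.

Two bonds form. C9-C2 joins the cyano-bearing carbon to the methyl-bearing carbon, and C6-C7 joins the methylene end to the formyl-bearing carbon. C2-C7 drops to a single bond, and so does N3-C9. The aldehyde group itself stays as drawn on both sides of the arrow.

What is new in the product, `C[C@@H:2]1[C@@H:7](C=O)[CH2:6][N:3](C)[C@H:9]1C#N`, is a five-membered ring, with three ring atoms from the ylide and two from the alkene. Its nitrogen is a neutral amine nitrogen with its methyl group, and the formal charges are gone. C9 now bears the cyano group, C2 the methyl group and C7 the formyl group, each as a drawn stereocentre, and C6 is a ring methylene.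

Geometries from B3LYP-D3(BJ)/def2-SVP; on them electronic energies in the gas phase, barriers from the complex of the two partners. From the separated molecules this step's barrier at M06-2X/def2-TZVP reads -3.9 kcal/mol: the minus sign means that the saddle point lies below them; they first bind to a complex 6.7 kcal/mol below them, and from that complex the barriers here are counted. This step's barrier is 2.8 kcal/mol at M06-2X/def2-TZVP and 2.4 kcal/mol at ωB97M-V/def2-TZVP: it moves by -0.4 kcal/mol. Over 308 steps of the class, computed alike, that change has a median of -0.3 kcal/mol; its middle eight tenths run from -0.6 kcal/mol to +0.2 kcal/mol: this step lies inside that span. The class's median move, -0.3 kcal/mol, is small: what counts on a next step of this class computed alike is the allowance: the barrier at M06-2X/def2-TZVP with the median added came within 0.5 kcal/mol of the barrier at ωB97M-V/def2-TZVP in eight of ten or more of these steps. For this step too the sum came within the allowance: 2.5 kcal/mol, 0.1 kcal/mol from its barrier at ωB97M-V/def2-TZVP; taken as it is, the barrier at M06-2X/def2-TZVP misses that at ωB97M-V/def2-TZVP by 0.4 kcal/mol; this step is one of the 308 steps counted.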